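`C/[N:6]=[C:7](\C)[O:5][c:8]1ccccc1[N+](=O)[O-]`

C8-N6 has to be made and C8-O5 has to be broken, and the reaction as drawn shows where: `C/[N:6]=[C:7](\C)[O:5][c:8]1ccccc1[N+](=O)[O-]>>C[N:6]([C:7](C)=[O:5])[c:8]1ccccc1[N+](=O)[O-]`.

As drawn, from left to right, this step is a Chapman rearrangement.

What is the molecule on the left? It is an aryl imidate. O5 links the ring carbon C8 to C7, and C7 carries a methyl group and a double bond to N6. N6 bears a methyl group of its own.

What is the molecule on the right? It is an amide, with N6 bound to C7, to C8 and to its methyl group, and with O5 bound to C7 alone.

What happens at the reacting atoms? C8 passes from O5 to N6. C7-N6 drops to a single bond, and O5-C7 rises to a double bond. O5 ends as the carbonyl oxygen of the amide.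

What stands next to C8 in the ring? The neighbouring ring carbon carries a nitro group, drawn with a formal positive charge on its nitrogen and a formal negative charge on one of its oxygens.

Only the level of the energy changes: the geometries are those of B3LYP-D3(BJ)/def2-SVP; reaction energies are differences between the reactant and the product, each at its lowest located minimum; all energies are electronic energies in the gas phase.

From B3LYP-D3(BJ)/def2-SVP to B3LYP-D3(BJ)/def2-TZVP this step's reaction energy goes from -17.7 kcal/mol to -16.8 kcal/mol; that is a shift of +0.9 kcal/mol.

Over 151 counted steps of this class, the median shift is +1.0 kcal/mol and eight of ten fall between +0.2 kcal/mol and +1.6 kcal/mol; this step, one of those counted, lies inside that span.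

Given a further step of the class, add 1.0 kcal/mol to the value at B3LYP-D3(BJ)/def2-SVP, and the result estimates its reaction energy at B3LYP-D3(BJ)/def2-TZVP, allowing 0.8 kcal/mol, as far as that span reaches from the median; the margin is on the shift between the two levels alone, not on how accurate either level is.

This step by the rule: -17.7 kcal/mol plus 1.0 kcal/mol comes to -16.7 kcal/mol; the calculation at B3LYP-D3(BJ)/def2-TZVP has -16.8 kcal/mol; the difference, 0.1 kcal/mol, is inside the margin.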